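Good morning, everyone; here is today's step, and you begin by reading which groups sit on its reacting atoms: `CS[C:8](=[S:9])[O:2][c:5]1cccc(-c2cccnc2)c1>>CS[C:8]([S:9][c:5]1cccc(-c2cccnc2)c1)=[O:2]`. As drawn, from left to right, this step is a 1,3 shift of an aryl group from oxygen to sulfur in O-aryl thiono compounds.

What do you have on the left? A dithiocarbonate. Its central carbon is C8, which carries a methylthio group, a double bond to S9 and a single bond to O2. O2 has C5 as its second neighbour, and C5 is a carbon of a benzene ring. What sits next to C5? Both of its ring neighbours bear hydrogen, so the carbon that leaves oxygen for sulfur has no ortho substituent as drawn. Where is the other group on that ring? It stands meta to C5: a pyridine ring, attached through a carbon that has one ring carbon between itself and the ring nitrogen. S9 has C8 as its sole neighbour on this side.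

And on the right? You see an isomer, again a dithiocarbonate, now with the aryl ring on sulfur. Its central carbon belongs to a carbonyl group and bears two sulfur atoms, one with a methyl group and one with the aryl ring. Which bond is new? C5-S9 forms. Which bond is gone? C5-O2 breaks, and C5 passes from O2 to S9. What happens between C8 and its two partners in the shift? C8-S9 drops to a single bond. O2-C8 rises to a double bond, and O2 ends with C8 as its sole neighbour.

A reaction energy is the difference between the reactant and the product, each at its lowest located minimum; the geometries come from B3LYP-D3(BJ)/def2-SVP and stay the same at both levels; the energies are electronic, in the gas phase. This step's reaction energy reads -13.5 kcal/mol at B3LYP-D3(BJ)/def2-SVP and -15.1 kcal/mol at ωB97M-V/def2-TZVP; the shift is -1.6 kcal/mol. In this class, with 253 steps counted, the shift has its median at -1.4 kcal/mol; -1.9 kcal/mol to -1.0 kcal/mol holds eight of ten; among those counted, this step lies inside that span. With a further step of this class in hand, the reaction energy at ωB97M-V/def2-TZVP is estimated as the one at B3LYP-D3(BJ)/def2-SVP less 1.4 kcal/mol, give or take 0.5 kcal/mol, that span's farthest reach from its median; that margin is on the change of level alone. On this step: -13.5 kcal/mol less 1.4 kcal/mol gives -14.9 kcal/mol; the calculation at ωB97M-V/def2-TZVP has -15.1 kcal/mol, a gap of 0.2 kcal/mol, inside the margin; the rule aside, 1.6 kcal/mol separates the value at B3LYP-D3(BJ)/def2-SVP from the value at ωB97M-V/def2-TZVP.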